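In the reactant `CC(C)(C)O/[CH:3]=[CH:6]/[CH2:7][O:1][C:4](C)=[NH:5]` a tert-butoxy group sits on C3 through its oxygen, and C3 is double-bonded to C6. Beside C6 stands C7, a methylene carbon joined to O1. O1 is bonded to C4, which carries a methyl group and the imino nitrogen N5. The reaction as drawn is `CC(C)(C)O/[CH:3]=[CH:6]/[CH2:7][O:1][C:4](C)=[NH:5]>>CC(C)(C)O[C@H:3]([NH:5][C:4](C)=[O:1])[CH:6]=[CH2:7]`. As drawn, from left to right, this step is a [3,3]-sigmatropic rearrangement of an allylic imidate to an amide (the Overman type).

The drawing settles which bonds must change. N5-C3 forms and O1-C7 breaks. Around them C4-O1 rises to a double bond and N5-C4 drops to a single bond, while C7-C6 rises to a double bond and C6-C3 drops to a single bond. The product `[CH2:7]=[CH:6][C@@H:3]([NH:5][C:4](C)=[O:1])OC(C)(C)C` has C3 bonded to the tert-butoxy oxygen and to N5.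

The forecaster reasoned that the alkoxy group on C3 would make that carbon electrophilic enough for N5 to attach early. It expected O1-C7 to lag, breaking as positive character drained into the oxygen-bearing centre at C3. The forecaster concluded that N5-C3 should run ahead of O1-C7. The forecaster judged that the donating alkoxy group would lower the barrier somewhat. It pictured a path in a single stage. The forecaster expected the transition state to lie close to midway.

Unless something else is named, barriers are counted from the minimum at the reactant end of the path and given in electronic energy, in the gas phase, at B3LYP-D3(BJ)/def2-SVP. Charges are IAO charges and bond orders are Wiberg bond orders in the IAO basis.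

Where does the transition state lie? 42% of the stretch of the path in which the bonds change lies before the transition state. The bonds to look at there are N5-C3 and O1-C7: 42% of the way along the stretch of the path in which the bonds change, the electronic energy at B3LYP-D3(BJ)/def2-SVP in the gas phase lies 31.2 kcal/mol above the minimum at the reactant end of the path; N5-C3 measures 2.22 Å (bond order 0.27), O1-C7 measures 2.05 Å (0.31). As to its place on the way, the blind forecast that the transition state would be central holds: at the transition state the two forming and breaking bonds stand, on average, at 47% of their change in bond order; under 40% counts as early and over 60% as late, so it is central; the per cent of the stretch measures something else, the place on the way.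

How high is the barrier? The calculation gives a barrier that comes to 36.1 kcal/mol in electronic energy above the minimum at the reactant end of the path at ωB97M-V/def2-TZVP//B3LYP-D3(BJ)/def2-SVP in the gas phase. Next to it stands a barrier that comes to 31.2 kcal/mol in electronic energy above the minimum at the reactant end of the path at B3LYP-D3(BJ)/def2-SVP in the gas phase. The blind forecast of 28.0 kcal/mol for the barrier in electronic energy above the minimum at the reactant end of the path at B3LYP-D3(BJ)/def2-SVP in the gas phase was 3.2 kcal/mol too low.

Do N5-C3 and O1-C7 change together or one after the other? The blind forecast that N5-C3 would change before O1-C7 along the path does not hold: along the path N5-C3 lags behind O1-C7. O1-C7 has made half of its change by 32% of the stretch of the path in which the bonds change, and N5-C3 has made half of its change by 60% of that stretch.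

On the form of the path, the blind forecast that the path would run in one stage holds: the path has a single stage. At the transition state the reacting atoms form a ring of six atoms, in a chair.

How do N5-C3 and O1-C7 stand near the close of the stretch? 98% of the way along the stretch of the path in which the bonds change, the electronic energy at B3LYP-D3(BJ)/def2-SVP in the gas phase lies 9.2 kcal/mol above the minimum at the reactant end of the path; N5-C3 measures 1.57 Å (bond order 0.87), O1-C7 measures 2.50 Å (0.02). The path goes on beyond the point at 98% of that stretch: the energy there is still 21.3 kcal/mol above the minimum at the product end of the path. Computed for the whole step is a reaction energy that comes to -12.1 kcal/mol in electronic energy between the minima at the two ends of the path at B3LYP-D3(BJ)/def2-SVP in the gas phase.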